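The drawing comes first: `C[C:5](=[CH2:1])[O:7][CH2:4]/[CH:6]=[CH:8]/Oc1ccccc1>>C[C:5]([CH2:1][C@H:8](Oc1ccccc1)[CH:6]=[CH2:4])=[O:7]`. On the left, C5 carries a methyl group and is doubly bonded to the methylene end C1. O7 links C5 to the methylene carbon C4, C4 stands on C6, and C6 is doubly bonded to C8, which carries the phenoxy group. The methyl group therefore sits next to C1, one of the two carbons that must join, and the phenoxy group sits right on the other, C8. As drawn, from left to right, this step is a Claisen-type [3,3]-sigmatropic rearrangement of an allyl vinyl or allyl aryl ether, sulfide or amine. The new bond C1-C8 forms and O7-C4 breaks. C5-O7 and C4-C6 each rise to a double bond, while C1-C5 and C6-C8 each drop to a single bond. The product is a methyl ketone, and C8 now carries the phenoxy group and a terminal vinyl group.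

The forecaster reasoned that the methyl group on C5 would ease the bond reorganization. The forecaster expected the phenoxy group on C8 to raise the barrier, since its conjugation with the C6-C8 double bond would be lost. The forecaster judged that these two effects would roughly offset, and it expected a barrier slightly below that of the unsubstituted parent. The forecaster reasoned that forming the ketone should make the step clearly exothermic, and it expected the loss of the aryl enol ether's stabilization to trim that gain.

Unless the sentence names something else, read every energy as electronic energy at ωB97M-V/def2-TZVP on geometries from B3LYP-D3(BJ)/def2-SVP in the gas phase and every barrier as measured from the reactant at its lowest located minimum. The calculation gives the step a barrier of 31.4 kcal/mol above the reactant at its lowest located minimum, in electronic energy at ωB97M-V/def2-TZVP//B3LYP-D3(BJ)/def2-SVP in the gas phase. The blind forecast of 27.0 kcal/mol for the barrier in electronic energy above the reactant at its lowest located minimum at ωB97M-V/def2-TZVP//B3LYP-D3(BJ)/def2-SVP in the gas phase lies 4.4 kcal/mol under the calculated value.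

That figure is only the first of several for the same saddle point. Zero-point energy is the energy that a molecule's vibrations keep even in their lowest state. With this term included, the step has a barrier of 29.9 kcal/mol above the reactant at its lowest located minimum, in electronic energy with zero-point energy at ωB97M-V/def2-TZVP//B3LYP-D3(BJ)/def2-SVP in the gas phase. Going from electronic energy to electronic energy with zero-point energy at B3LYP-D3(BJ)/def2-SVP in the gas phase lowers the barrier, counted from the reactant at its lowest located minimum, by 1.5 kcal/mol. Enthalpy is the next kind, and here the step shows a barrier of 29.6 kcal/mol above the reactant at its lowest located minimum, in enthalpy at ωB97M-V/def2-TZVP//B3LYP-D3(BJ)/def2-SVP in the gas phase. Going from electronic energy to enthalpy at B3LYP-D3(BJ)/def2-SVP in the gas phase lowers the barrier, counted from the reactant at its lowest located minimum, by 1.8 kcal/mol.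

Free energy comes after that, with a barrier of 31.4 kcal/mol above the reactant at its lowest located minimum, in free energy (harmonic, 1 atm) at ωB97M-V/def2-TZVP//B3LYP-D3(BJ)/def2-SVP in the gas phase. Going from electronic energy to free energy (harmonic, 1 atm) at B3LYP-D3(BJ)/def2-SVP in the gas phase moves the barrier, counted from the reactant at its lowest located minimum, by 0.0 kcal/mol: the two values count as about the same. The treatment of the low modes is the next choice, which brings a barrier of 30.7 kcal/mol above the reactant at its lowest located minimum, in free energy (low modes after Grimme, 1 atm) at ωB97M-V/def2-TZVP//B3LYP-D3(BJ)/def2-SVP in the gas phase. Going from electronic energy to free energy (low modes after Grimme, 1 atm) at B3LYP-D3(BJ)/def2-SVP in the gas phase moves the barrier, counted from the reactant at its lowest located minimum, by 0.7 kcal/mol: the two values count as about the same. The standard state is the last choice. The harmonic treatment then gives a barrier of 31.4 kcal/mol above the reactant at its lowest located minimum, in free energy (harmonic, 1 M) at ωB97M-V/def2-TZVP//B3LYP-D3(BJ)/def2-SVP in the gas phase. The low-mode treatment gives a barrier of 30.7 kcal/mol above the reactant at its lowest located minimum, in free energy (low modes after Grimme, 1 M) at ωB97M-V/def2-TZVP//B3LYP-D3(BJ)/def2-SVP in the gas phase.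

Now for where the step leads. The path has a reaction energy of -19.8 kcal/mol between the minima at the two ends of the path, in electronic energy at ωB97M-V/def2-TZVP//B3LYP-D3(BJ)/def2-SVP in the gas phase. The geometry level alone gives a reaction energy of -18.1 kcal/mol between the minima at the two ends of the path, in electronic energy at B3LYP-D3(BJ)/def2-SVP in the gas phase. The two species have a reaction energy of -19.4 kcal/mol between the reactant and the product, each at its lowest located minimum, in electronic energy at ωB97M-V/def2-TZVP//B3LYP-D3(BJ)/def2-SVP in the gas phase. The blind forecast of -17.0 kcal/mol for the reaction energy in electronic energy between the reactant and the product, each at its lowest located minimum at ωB97M-V/def2-TZVP//B3LYP-D3(BJ)/def2-SVP in the gas phase lies 2.4 kcal/mol over the calculated value.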